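Five atoms make up the ring in which the bonds change at the saddle point of `CS(=O)(=O)[N:4]=[N+:5]=[N-:2].CO/[CH:1]=[CH:9]/C#N>>CO[C@@H:1]1[N:2]=[N:5][N:4](S(C)(=O)=O)[C@H:9]1C#N`: N4, N5 and N2 of the azide, with C9 and C1 of the alkene. The step drawn here, read from left to right, is a 1,3-dipolar cycloaddition of an azide to an alkene. N4-C9 and N2-C1 are the two new bonds. C9-C1 drops to a single bond, and N4-N5 drops to a single bond. The methylsulfonyl group stays on N4, the methoxy group on C1 and the cyano group on C9. The drawn product is a five-membered ring of three nitrogens and two carbons.

What has to be known before anyone quotes a barrier for this step? How high does the saddle point stand above the two molecules, and does that height stay put when the kind of energy or the level changes? Before any height can be trusted, its terms have to be named: unless the sentence names something else, read every energy as electronic energy at ωB97M-V/def2-TZVP on geometries from B3LYP-D3(BJ)/def2-SVP in the gas phase and every barrier as measured from the separated molecules. On those terms the step has a barrier that comes to 26.7 kcal/mol in electronic energy above the separated molecules at ωB97M-V/def2-TZVP//B3LYP-D3(BJ)/def2-SVP in the gas phase.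

What does the vibrational ground state do to that figure? With zero-point energy the step has a barrier that comes to 27.2 kcal/mol in electronic energy with zero-point energy above the separated molecules at ωB97M-V/def2-TZVP//B3LYP-D3(BJ)/def2-SVP in the gas phase, and the barrier, counted from the separated molecules, moves by 0.5 kcal/mol when electronic energy with zero-point energy takes the place of electronic energy at B3LYP-D3(BJ)/def2-SVP in the gas phase: the two values count as about the same. Enthalpy is the next thing to check: the step shows a barrier that comes to 26.7 kcal/mol in enthalpy above the separated molecules at ωB97M-V/def2-TZVP//B3LYP-D3(BJ)/def2-SVP in the gas phase, and the barrier, counted from the separated molecules, moves by 0.0 kcal/mol when enthalpy takes the place of electronic energy at B3LYP-D3(BJ)/def2-SVP in the gas phase: the two values count as about the same.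

The free energy of activation is the difference in Gibbs free energy between the saddle point and the separated reactants at a given temperature and standard state. What does it come to here? The calculation finds a barrier that comes to 40.5 kcal/mol in free energy (harmonic, 1 atm) above the separated molecules at ωB97M-V/def2-TZVP//B3LYP-D3(BJ)/def2-SVP in the gas phase, and the barrier, counted from the separated molecules, rises by 13.8 kcal/mol when free energy (harmonic, 1 atm) takes the place of electronic energy at B3LYP-D3(BJ)/def2-SVP in the gas phase. The low modes are a further choice to examine. Their other treatment brings a barrier that comes to 40.8 kcal/mol in free energy (low modes after Grimme, 1 atm) above the separated molecules at ωB97M-V/def2-TZVP//B3LYP-D3(BJ)/def2-SVP in the gas phase, and the barrier, counted from the separated molecules, rises by 14.1 kcal/mol when free energy (low modes after Grimme, 1 atm) takes the place of electronic energy at B3LYP-D3(BJ)/def2-SVP in the gas phase.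

The standard state still needs asking about. The harmonic treatment now yields a barrier that comes to 38.6 kcal/mol in free energy (harmonic, 1 M) above the separated molecules at ωB97M-V/def2-TZVP//B3LYP-D3(BJ)/def2-SVP in the gas phase, and the barrier, counted from the separated molecules, rises by 11.9 kcal/mol when free energy (harmonic, 1 M) takes the place of electronic energy at B3LYP-D3(BJ)/def2-SVP in the gas phase. The treatment after Grimme yields a barrier that comes to 39.0 kcal/mol in free energy (low modes after Grimme, 1 M) above the separated molecules at ωB97M-V/def2-TZVP//B3LYP-D3(BJ)/def2-SVP in the gas phase, and the barrier, counted from the separated molecules, rises by 12.3 kcal/mol when free energy (low modes after Grimme, 1 M) takes the place of electronic energy at B3LYP-D3(BJ)/def2-SVP in the gas phase.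

A sceptic also asks about the method itself, so hold the geometries still and change only the level. One set of structures, the saddle point and the minima on both sides as optimised at B3LYP-D3(BJ)/def2-SVP, gives a barrier in electronic energy above the separated molecules in the gas phase of 19.5 kcal/mol at B3LYP-D3(BJ)/def2-SVP, 18.2 kcal/mol at B3LYP-D3(BJ)/6-31G(d), 24.1 kcal/mol at M06-2X/6-31G(d), 23.0 kcal/mol at PBE0-D3(BJ)/def2-TZVP and 26.7 kcal/mol at ωB97M-V/def2-TZVP. Each of these can be set against the geometry's own level. In electronic energy in the gas phase, the change from B3LYP-D3(BJ)/def2-SVP to B3LYP-D3(BJ)/6-31G(d)//B3LYP-D3(BJ)/def2-SVP lowers the barrier, counted from the separated molecules, by 1.3 kcal/mol. In electronic energy in the gas phase, the change from B3LYP-D3(BJ)/def2-SVP to M06-2X/6-31G(d)//B3LYP-D3(BJ)/def2-SVP raises the barrier, counted from the separated molecules, by 4.6 kcal/mol. In electronic energy in the gas phase, the change from B3LYP-D3(BJ)/def2-SVP to PBE0-D3(BJ)/def2-TZVP//B3LYP-D3(BJ)/def2-SVP raises the barrier, counted from the separated molecules, by 3.5 kcal/mol.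

And where does the step lead? The step carries a reaction energy of -8.7 kcal/mol in electronic energy between the minima at the two ends of the path at B3LYP-D3(BJ)/def2-SVP in the gas phase. It also shows a reaction energy of -15.1 kcal/mol in electronic energy between the minima at the two ends of the path at ωB97M-V/def2-TZVP//B3LYP-D3(BJ)/def2-SVP in the gas phase.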